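A: Read the drawing: `n1([C@H]2[C@H](OC(C)=O)[C@H](OC(C)=O)[C@@H](C)O2)c[c:8]([CH:2]=[CH2:9])c(N)nc1=O.F[C:1](F)F>>c1[c:8](c(nc(n1[C@@H]1O[C@@H]([C@@H](OC(C)=O)[C@H]1OC(=O)C)C)=O)N)[CH:2][CH2:9][C:1](F)(F)F`. C9 is a terminal methylene carbon, double-bonded to C2. C2 carries one hydrogen and sits on ring carbon C8. C8 has the amino-bearing ring carbon on one side and a ring carbon with one hydrogen on the other. C1 carries three fluorines and is the radical centre of the trifluoromethyl radical.

B: What has to change?

A: C9-C1 forms, and C9-C2 becomes a single bond. No bond breaks. In the product C2 is the radical centre, bonded to C8 and C9. What happens here is an attack of a carbon radical on the methylene carbon of a vinyl arene.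

B: Then three questions. How far apart are C9 and C1 at the transition state? How long is C9-C2 there? And C2-C8 joins the radical centre of the product to the ring: what length does that bond have?

A: The calculation finds C9-C1 at 2.54 Å at the transition state, beside a C9-C2 length of 1.34 Å in the transition structure and C2-C8 measuring 1.46 Å in the transition structure.

B: And on the reactant side, for comparison?

A: There the substrate has a C9-C2 length of 1.33 Å at the reactant end of the path and C2-C8 measuring 1.47 Å at the path's reactant end.

B: The product side?

A: The computed structure has C9-C1 at 1.51 Å in the path's last minimum, with C9-C2 at 1.49 Å at the product end of the path and C2-C8 measuring 1.40 Å at the end of the path.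

B: Now the energy. What is the barrier?

A: One word on energies first: gas-phase electronic energy is meant, measured from the complex of the two partners, unless said otherwise. The neural network potential OrbMol v2 supplied both energies and geometries. The calculation shows a barrier of 1.3 kcal/mol. The barrier is that of one initial conformer.

B: And where does the step finish?

A: It comes out with a reaction energy that comes to -45.6 kcal/mol from one end of the path to the other. The potential was fitted to ωB97M-V in def2-TZVPD.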